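`C=C[N:8](O)[CH2:9][O:3][CH:5]=C`

Reading the drawing: N8 carries a hydroxyl group and a vinyl group besides the methylene C9, and C9 links N8 to the ether oxygen O3, whose other neighbour is C5, the inner carbon of a second vinyl group: `C=C[N:8](O)[CH2:9][O:3][CH:5]=C>>[O:3]=[CH2:9].C=C[N:8](O)[CH:5]=C`. In this step, as in every member of its class, a carbon-nitrogen bond forms, a carbon-nitrogen bond breaks, a carbon-oxygen bond breaks and a carbon-oxygen single bond becomes a double bond; the members are steps that start from one molecule, all from two public data sets and recomputed here. For the class it counts which bonds change and which of them share an atom, nothing else in the molecule; no member has more than 10 non-hydrogen atoms. The reactant `C=[CH:5][O:3][CH2:9][N:8](O)C=C` is a single open chain, with a nitrogen and an oxygen on the same methylene carbon and a vinyl group on each of those two atoms. C9 has two hydrogens and no carbon neighbour. C5 has one hydrogen, and its double bond runs to the terminal methylene of its vinyl group. Two bonds break, C5-O3 and C9-N8, and one new bond forms, N8-C5, which hands C5 from oxygen to nitrogen. C9-O3 rises to a double bond. At the saddle point the reacting atoms form a ring of four atoms, running N8, C9, O3, C5 and back to N8. Two molecules come out of the step: formaldehyde `[CH2:9]=[O:3]`, with O3 now a carbonyl oxygen on C9, and `C=C[N:8](O)[CH:5]=C`, a hydroxylamine whose nitrogen N8 now bears C5 as a vinyl carbon in place of C9. Electronic energies in the gas phase, barriers from the minimum at the reactant end of the path; both levels on geometries from B3LYP-D3(BJ)/def2-SVP. This step's barrier is 66.3 kcal/mol at B3LYP/def2-SVP and 64.4 kcal/mol at B3LYP-D3(BJ)/def2-SVP: it moves by -1.9 kcal/mol. For that change the class's median is -0.9 kcal/mol over 128 steps computed alike; eight of ten lie between -2.0 kcal/mol and -0.4 kcal/mol; this step lies inside that span. The class's median move, -0.9 kcal/mol, is smaller than the allowance, so it is the allowance that counts; for a next step of this class computed alike, add the class's median to its barrier at B3LYP/def2-SVP and allow 1.1 kcal/mol either way for the barrier at B3LYP-D3(BJ)/def2-SVP: the sum lay that near in eight of ten or more of the steps counted. With nothing added this step's barriers at B3LYP/def2-SVP and at B3LYP-D3(BJ)/def2-SVP lie 1.9 kcal/mol apart; with the median added the sum reads 65.4 kcal/mol and misses by 1.0 kcal/mol: within the allowance. The 128 steps counted include this step.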